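`[N-:2]=[N+:3]=[O:4].C[C:9]#[C:8]c1cccnc1`

Start with the alkyne: C9 carries a methyl group and C8 carries a pyridine ring, so the two ends of the triple bond are different. The other partner is a three-atom chain, N2, N3 and O4, with a formal negative charge on N2 and a formal positive charge on N3. The reaction as drawn is `[N-:2]=[N+:3]=[O:4].C[C:9]#[C:8]c1cccnc1>>C[c:9]1[n:2][n:3][o:4][c:8]1-c1cccnc1`.

As drawn, from left to right, this step is a 1,3-dipolar cycloaddition of nitrous oxide to an alkyne.

Two bonds form, O4-C8 and N2-C9. The product is a five-membered ring with the methyl-bearing C9 bonded to N2 and the pyridine-bearing C8 bonded to O4.

The forecaster expected this linear partner to be sluggish, and it reasoned that bending it toward the transition state would cost a great deal. The forecaster expected a harder climb than for azides. The forecaster reasoned that the pyridine ring on C8 would help the nitrogen end attack, and it thought the methyl group on C9 would add some cost. These effects should partly cancel. On the energy of the whole step, the forecaster reasoned that trading two pi bonds for two sigma bonds would run clearly downhill. It expected less gain than for triazole formation because the ring nitrogen-oxygen bond would be weak.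

To get a number, one convention comes first: unless something else is named, an energy here is an electronic energy at ωB97M-V/def2-TZVP on geometries from B3LYP-D3(BJ)/def2-SVP in the gas phase and a barrier is counted from the separated molecules. The calculation gives a 30.0 kcal/mol barrier above the separated molecules, in electronic energy at ωB97M-V/def2-TZVP//B3LYP-D3(BJ)/def2-SVP in the gas phase. The blind forecast of 31.0 kcal/mol for the barrier in electronic energy above the separated molecules at ωB97M-V/def2-TZVP//B3LYP-D3(BJ)/def2-SVP in the gas phase proved 1.0 kcal/mol too high, which counts as a hit.

Now the other kinds of energy for the same saddle point. Zero-point energy brings a 30.7 kcal/mol barrier above the separated molecules, in electronic energy with zero-point energy at ωB97M-V/def2-TZVP//B3LYP-D3(BJ)/def2-SVP in the gas phase. Enthalpy gives a 29.9 kcal/mol barrier above the separated molecules, in enthalpy at ωB97M-V/def2-TZVP//B3LYP-D3(BJ)/def2-SVP in the gas phase. Free energy gives a 42.2 kcal/mol barrier above the separated molecules, in free energy (harmonic, 1 atm) at ωB97M-V/def2-TZVP//B3LYP-D3(BJ)/def2-SVP in the gas phase.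

The low-mode treatment after Grimme places each vibration's entropy between that of a harmonic oscillator and that of a free rotor, the softer the vibration the closer to the rotor, while zero-point energy and enthalpy stay harmonic. That treatment gives a 42.0 kcal/mol barrier above the separated molecules, in free energy (low modes after Grimme, 1 atm) at ωB97M-V/def2-TZVP//B3LYP-D3(BJ)/def2-SVP in the gas phase. A switch of standard state brings a 40.3 kcal/mol barrier above the separated molecules, in free energy (harmonic, 1 M) at ωB97M-V/def2-TZVP//B3LYP-D3(BJ)/def2-SVP in the gas phase. With both changes the figure is a 40.1 kcal/mol barrier above the separated molecules, in free energy (low modes after Grimme, 1 M) at ωB97M-V/def2-TZVP//B3LYP-D3(BJ)/def2-SVP in the gas phase.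

So far the count has started from the separated molecules. It can also start from the complex that the two partners form. That zero gives a 32.8 kcal/mol barrier above the complex of the two partners, in electronic energy at ωB97M-V/def2-TZVP//B3LYP-D3(BJ)/def2-SVP in the gas phase. For free energy it gives a 36.6 kcal/mol barrier above the complex of the two partners, in free energy (harmonic, 1 atm) at ωB97M-V/def2-TZVP//B3LYP-D3(BJ)/def2-SVP in the gas phase. Counted from the complex of the two partners the barrier in electronic energy at B3LYP-D3(BJ)/def2-SVP in the gas phase is 4.2 kcal/mol higher than counted from the separated molecules. The depth of the complex is no sharp number here: in a double-zeta basis close partners borrow each other's basis functions, and that lowers both the complex and the transition state by a few kcal/mol against the separated molecules.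

Last comes where the step leads. The step has a reaction energy that comes to -44.1 kcal/mol between the separate, relaxed molecules of the two sides, in electronic energy at ωB97M-V/def2-TZVP//B3LYP-D3(BJ)/def2-SVP in the gas phase. The blind forecast of -26.0 kcal/mol for the reaction energy in electronic energy between the separate, relaxed molecules of the two sides at ωB97M-V/def2-TZVP//B3LYP-D3(BJ)/def2-SVP in the gas phase proved 18.1 kcal/mol too high. The path has a reaction energy that comes to -41.2 kcal/mol between the minima at the two ends of the path, in electronic energy at ωB97M-V/def2-TZVP//B3LYP-D3(BJ)/def2-SVP in the gas phase. The same path has a reaction energy that comes to -38.9 kcal/mol between the minima at the two ends of the path, in electronic energy at B3LYP-D3(BJ)/def2-SVP in the gas phase.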